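`O=[CH:8][N:7](O)[CH2:2][CH3:4]`

Which atoms make up the ring in which the bonds change? At the saddle point the reacting atoms C2, C4, C8 and N7 form a ring of four atoms, in the step drawn as `O=[CH:8][N:7](O)[CH2:2][CH3:4]>>O[N:7]=[CH2:2].O=[CH:8][CH3:4]`. The class of this step gathers steps that start from one molecule, drawn from two public data sets and recomputed at one level, in each of which, as here, a carbon-carbon bond forms, a carbon-carbon bond breaks, a carbon-nitrogen bond breaks and a carbon-nitrogen single bond becomes a double bond. Membership goes by the changing bonds and by which of them share an atom, not by what else the molecule bears; the largest member has 10 non-hydrogen atoms.

What does the starting molecule carry at these atoms? It is an amide of formic acid whose nitrogen, N7, bears three groups: a hydroxyl group, the formyl carbon C8 and the methylene carbon C2. C8 carries a double-bonded oxygen and one hydrogen. C2 carries two hydrogens and is joined to the methyl carbon C4, which carries three hydrogens.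

Which bonds change around the ring? C2-C4 breaks, N7-C8 breaks, C4-C8 forms, and C2-N7 rises to a double bond.

What is new in the products? The one molecule has become two. C8, with the methyl carbon C4 in the place of N7, is the carbonyl carbon of acetaldehyde. N7 now bears the hydroxyl group and a double bond to the methylene end C2, in the oxime of formaldehyde.

In this class one molecule passes through the saddle point; level, geometries and harmonic frequencies: B3LYP-D3(BJ)/def2-SVP, gas phase; both barriers count from the minimum at the reactant end of the path. The zero-point energy is the vibrational energy left at absolute zero; the saddle point's share less the starting point's is added to the electronic barrier. The electronic barrier of this step, 98.9 kcal/mol, becomes 95.2 kcal/mol with zero-point energy: the correction amounts to -3.7 kcal/mol. Four in five of 151 counted steps of the class show a correction from -4.2 kcal/mol to -2.4 kcal/mol, median -3.2 kcal/mol; this step's correction lies inside that range. The rule to carry over: electronic barrier less 3.2 kcal/mol gives the barrier with zero-point energy, within 1.0 kcal/mol for at least four in five counted steps. Here: 98.9 kcal/mol less 3.2 kcal/mol leaves 95.7 kcal/mol, against 95.2 kcal/mol computed: 0.5 kcal/mol apart, inside the margin.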